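The bonds to be made and broken are read from `C[C:7](=[CH2:2])[CH2:3][S@@:1](C)=[N:9]C(=O)C1OCCO1>>C[C:7]([CH2:2][N:9](C(=O)C1OCCO1)[S:1]C)=[CH2:3]`: C2-N9 forms and C3-S1 breaks.

The step drawn here, read from left to right, is a [2,3] rearrangement of an allyl sulfilimine to an N-allyl sulfenamide.

What stands at the reacting atoms of the reactant? C2 is a terminal methylene, doubly bonded to C7. C7 bears a methyl group and a single bond to C3, the methylene that carries S1. S1 is drawn as a stereocentre; it bears a methyl group and a double bond to N9.

What does N9 carry? It bears an acyl group, whose carbonyl carbon is attached to a five-membered ring with two oxygen atoms, joined through the ring carbon that lies between them.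

What is new in the product? C7-C3 rises to a double bond and C2-C7 drops to a single bond, which leaves C3 as the terminal methylene. S1 now bears the methyl group and a single bond to N9, and its drawing carries no stereo mark. N9, now an amide nitrogen, carries C2 and the acyl group as well.

Counted from the reactant at its lowest located minimum: electronic energies, gas phase, geometries from B3LYP-D3(BJ)/def2-SVP throughout. 16.4 kcal/mol at B3LYP/def2-SVP, 12.3 kcal/mol at B3LYP-D3(BJ)/def2-SVP: this step's barrier moves by -4.1 kcal/mol between the two. The median move among 70 steps of its class computed alike is -2.0 kcal/mol; the middle eight tenths reach from -3.3 kcal/mol to -0.8 kcal/mol: this step lies under the lower end of that span. Take what B3LYP/def2-SVP gives for the barrier of a next step computed alike, add the class's median, and the result estimates the B3LYP-D3(BJ)/def2-SVP barrier within an allowance of 1.3 kcal/mol: among the steps counted the allowance covered eight of ten or more. Left as it stands, this step's 16.4 kcal/mol at B3LYP/def2-SVP lies 4.1 kcal/mol from its barrier at B3LYP-D3(BJ)/def2-SVP; adding the median gives 14.4 kcal/mol and leaves 2.1 kcal/mol: outside the allowance. This step belongs to the 70 steps counted. B3LYP-D3(BJ)/def2-SVP puts this step's barrier too low: on the same geometries ωB97M-V/def2-TZVP gives 25.0 kcal/mol.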